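How high is the barrier for this step, and how far have its bonds changed at the transition state: `c12ccc(cc2ccc(-c2nnn(c2)-c2ccc(O)cc2)n1)OCC[OH:6].N(C)(c1cc[n+:2]([C:9](=O)C)cc1)C.CC(=O)[O-:4]>>n1nn(-c2ccc(O)cc2)cc1-c1ccc2cc(ccc2n1)OCC[O:6][C:9](C)=O.CC(=O)[OH:4].CN(c1cc[n:2]cc1)C`?

The forecaster thought that C9 should be strongly electrophilic because the pyridinium would be an excellent leaving group. It reasoned that the dimethylamino donor should temper this somewhat. The forecaster had the drawings, the changing bonds, the method and what was asked, and no number.

Look at the drawing with that in mind. O6 bears H6 on the side chain of the substrate, C9 is the acetyl carbon on the ring nitrogen N2, and O4 is an oxygen of the acetate. The drawn products carry O6-C9 as a new bond in the ester and H6-O4 as a new bond in the acid, while C9-N2 is lost.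

The forecaster reasoned that the nucleophilicity of the alcohol should rise sharply as the acetate pulls on its proton. The forecaster expected charge neutralisation to make the overall step clearly exothermic, and it expected that to ease the barrier. The forecaster expected some cost to remain because the stabilising ion pair would have to reorganise and the carbonyl would have to pyramidalise.

The forecaster pictured a nearly tetrahedral C9 in the transition structure. The C9-N2 bond should be stretched beyond its length in the acyl pyridinium, but it should stop short of a full break. The forecaster mistakenly judged that in the gas phase the pull of the acetate base should exceed the stabilisation of the developing alkoxide, at least until O6 has bonded substantially to C9; before such bonding, the alkoxide is in fact the stronger base. On the forecaster's premise, H6 should sit well toward O4 at the saddle point.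

Now the calculation. The drawing shows an acyl transfer from an acyl pyridinium ion to an alcohol, with a carboxylate taking the proton. The origin of both geometries and energies is OrbMol v2 (a neural network potential). The potential was fitted to ωB97M-V with def2-TZVPD. Each electronic energy holds a correction from a small network trained on related steps at the potential's target DFT level. The zero is the reactant-side minimum, with gas-phase electronic energy; at the start of the path the molecules lie together as a single complex.

For the height, the computation finds a barrier that comes to 4.9 kcal/mol. The blind forecast of 11.0 kcal/mol for the barrier lies 6.1 kcal/mol over the calculated value. A single conformer and arrangement of the partners was followed, and a lower one is not ruled out.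

What of the bonds? GFN2-xTB supplied the bond orders, of Wiberg's kind. The attacking oxygen shows an O6-C9 separation of 1.97 Å at the saddle and an O6-C9 bond order of 0.31. The ester linkage shows O6-C9 at 1.36 Å at the product end.

The hydroxyl group of the substrate has O6-H6 measuring 0.99 Å in the path's first minimum and O6-H6 at 1.15 Å in the transition structure. The same bond carries an O6-H6 bond order of 0.48.

On the side of the pyridine, the computed structure has a C9-N2 bond order of 0.82. The length of this bond appears as C9-N2 at 1.47 Å at the path's reactant end and C9-N2 at 1.53 Å in the transition structure. The guess of 1.68 Å for C9-N2 is 0.15 Å longer than the calculated value.

The acetate side remains. Its oxygen carries an H6-O4 bond order of 0.35. The acid shows H6-O4 measuring 0.98 Å at the product end of the path, and the saddle point has an H6-O4 separation of 1.27 Å at the transition state. The guess of 1.13 Å for H6-O4 is 0.14 Å shorter than the calculated value. Zero-point energy is left out of the electronic energies, and a hydrogen moves in this step. At the end of this path the pyridine has left the carbon; a shallow tetrahedral adduct on the way is not ruled out at the reference level.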